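Whoever forecasts this step sees the structures, the bonds that change, the level of theory, the medium and the question asked, and sees no number of the calculation. The reaction as drawn is `Clc1ccc([CH:1]=[N+:4]=[N-:7])cc1.NC(=O)[CH:3]=[CH2:5]>>NC(=O)[C@H:3]1[C@H:1](c2ccc(Cl)cc2)[N:4]=[N:7][CH2:5]1`. The step drawn here, read from left to right, is a 1,3-dipolar cycloaddition of a diazo compound to an alkene. Partner A is `[N-:7]=[N+:4]=[CH:1]c1ccc(Cl)cc1`, which bears C1, N4 and N7, and partner B is `[CH2:5]=[CH:3]C(N)=O`, which bears C3 and C5. In partner A, C1 carries the chlorophenyl ring and stands at the end of the chain C1, N4, N7. In partner B, C3 carries the amide group and C5 is the methylene end. Two bonds form, C1-C3 and N7-C5, and a five-membered ring closes. C1-N4 drops to a single bond, and so does C3-C5, while N4 and N7 stay joined in the ring by a double bond.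

The forecaster pictured C1 as the nucleophilic end of the dipole. It reasoned that the amide group would make C5 the more electrophilic alkene carbon. The forecaster thought that the electronically preferred pairing would therefore put C1 on C5. It judged that C3 would be the less electrophilic site and harder to approach. The forecaster argued that the large orbital coefficients would be mismatched in the pairing drawn here. From that mismatch the two forming bonds were expected to be similar in length, with C1-C3 somewhat the shorter and N7-C5 not far behind. The forecaster expected both bonds to be long and the transition state to be early. For the free energy, it reasoned that the loss of translational and rotational freedom would add to the electronic barrier. It thought that aryl stabilisation of the dipole and the less favoured regiochemistry would push the total upward.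

The optimised saddle point has a single imaginary frequency of 428i cm-1. Of the stretching of the two forming bonds in the imaginary mode, C1-C3 makes up 51%. Along the path the bonds change in one stage. The calculation places C1-C3 at 2.27 Å at the transition state. The forecast of 2.30 Å for C1-C3 was 0.03 Å too long, which counts as a hit. The optimised structure has N7-C5 at 2.11 Å. The forecast of 2.38 Å for N7-C5 was 0.27 Å too long. The guess that C1-C3 would be the shorter forming bond does not hold: N7-C5 is the shorter. The product ring has C1-C3 at 1.56 Å at the product end of the path and N7-C5 at 1.48 Å.

How far have the bonds come at the saddle point? Bond orders are Wiberg bond orders in the IAO basis and charges are IAO charges, at B3LYP-D3(BJ)/def2-SVP. The forming bonds show a C1-C3 bond order of 0.31 at the transition state and an N7-C5 bond order of 0.39. The existing bonds of the two partners carry a C1-N4 bond order of 1.26, a C3-C5 bond order of 1.51 and an N7-N4 bond order of 2.24. C1-C3 has made 33% of its change in bond order, and N7-C5 has made 39% of its change in bond order. On average the two forming bonds stand at 36% of their change in bond order. The step has a synchronicity of 0.92 at the transition state. Concerning the place of the saddle point on the path, the blind forecast that the transition state would be early holds: the saddle point is early.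

What remains is the energy of the step. Energies are given in free energy (harmonic, 1 atm) at ωB97M-V/def2-TZVP//B3LYP-D3(BJ)/def2-SVP in the gas phase, unless something else is named, and a barrier is counted from the separated molecules. Reshaping the two molecules comes first in this account, and the electronic distortion energy of partner B at B3LYP-D3(BJ)/def2-SVP in the gas phase, 6.5 kcal/mol, is smaller than that of partner A, 20.8 kcal/mol. The 20.8 kcal/mol of electronic energy to distort partner A, the 6.5 kcal/mol of electronic energy to distort partner B and the electronic interaction energy of -20.1 kcal/mol between them add up to the barrier of 7.2 kcal/mol in electronic energy above the separated molecules at B3LYP-D3(BJ)/def2-SVP in the gas phase. Between the two sides of the reaction lies a reaction energy of -19.5 kcal/mol in free energy (harmonic, 1 atm) between the separate, relaxed molecules of the two sides at ωB97M-V/def2-TZVP//B3LYP-D3(BJ)/def2-SVP in the gas phase. For the climb to the saddle point the calculation gives a barrier in free energy (harmonic, 1 atm) above the separated molecules at ωB97M-V/def2-TZVP//B3LYP-D3(BJ)/def2-SVP in the gas phase that comes to 25.7 kcal/mol. The blind forecast of 27.0 kcal/mol for the barrier in free energy (harmonic, 1 atm) above the separated molecules at ωB97M-V/def2-TZVP//B3LYP-D3(BJ)/def2-SVP in the gas phase was 1.3 kcal/mol too high, which counts as a hit.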